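`C[C:3]1=[C:5](c2cccc(C#N)c2)[CH2:8]S[CH2:9]1>>C[c:3]1[c:5](-c2cccc(C#N)c2)[cH:8]s[cH:9]1.[H][H]`

`C[C:3]1=[C:5](C#N)[CH2:8]S[CH2:9]1>>C[c:3]1[c:5](C#N)[cH:8]s[cH:9]1.[H][H]`

The two reactions drawn here belong to one class: read from left to right, each is a loss of dihydrogen from a five-membered ring (a 1,4-elimination across the ring).

The single change between the two structures is the group on C5: a 3-cyanophenyl group in the 3-cyanophenyl member, a cyano group in the cyano member. In the 3-cyanophenyl member, a benzene ring is bonded to C5 and bears a cyano group meta to that bond; in the cyano member, the nitrile carbon is bonded directly to C5. Each reactant is a five-membered ring of four carbons and one sulfur. The sulfur links two methylene carbons, C8 and C9, while C3 and C5 share the ring's double bond and C3 bears a methyl group. In both members, the H8-C8 and C9-H9 bonds break and the H8-H9 bond forms. C8-C5 and C3-C9 each rise to a double bond, and C5-C3 drops to a single bond. C5 stands in none of the three bonds that form or break: it is the direct neighbour of C8, which bears H8, and it reaches C9 through C3. The products are dihydrogen and a thiophene that carries the methyl group on C3 and the varied group on C5, with one hydrogen left on each of C8 and C9.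

Every barrier below is computed at B3LYP-D3(BJ)/def2-SVP in the gas phase; one set of geometries, from B3LYP-D3(BJ)/def2-SVP, serves both kinds of energy, and the harmonic frequencies come from there too; a gap is called only where it is larger than 1.0 kcal/mol; both members' barriers are counted from the reactant at its lowest located minimum; 298.15 K and 1 atm, ideal gas, are the conditions of the free energies.

In electronic energy one finds a barrier of 59.3 kcal/mol for the 3-cyanophenyl member and of 60.8 kcal/mol for the cyano member; the 3-cyanophenyl member's is the lower by 1.5 kcal/mol.

The barriers in free energy are 55.5 kcal/mol for the 3-cyanophenyl member and 56.7 kcal/mol for the cyano member, a gap of 1.2 kcal/mol with the 3-cyanophenyl member as the lower.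

The change from electronic energy to free energy moves the 3-cyanophenyl member's barrier by -3.8 kcal/mol and the cyano member's by -4.1 kcal/mol; taken as the cyano member's barrier less the 3-cyanophenyl member's, the gap is +1.5 kcal/mol in electronic energy and +1.2 kcal/mol in free energy, a move of 0.3 kcal/mol.

Over 245 counted pairs, made of 213 reactions of this class, a gap moves by 0.3 kcal/mol in the median where a barrier moves by 4.0 kcal/mol (sizes alone), and by 0.6 kcal/mol or less in eight pairs of ten; 72 of the pairs have a gap that is called in electronic energy: in free energy the order is kept in 52 of these, turned round in none and too close to call in 20; this pair is among those counted.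

If a further pair of this class is in question, the gap in electronic energy stands for the gap in free energy, give or take 0.6 kcal/mol in eight cases of ten; a single barrier is another matter: its median move, 4.0 kcal/mol, is at least twice the gap's, 0.3 kcal/mol; the 0.6 kcal/mol comes from the spread of the gaps' moves and says nothing of the error of the harmonic treatment.

Here the gap moves by 0.3 kcal/mol, which is within the allowance of 0.6 kcal/mol; and the order stands: the lower barrier is the 3-cyanophenyl member's in electronic energy and in free energy.

How often such an estimate holds was counted on some computed cases of the class; for further cases it may hold less often.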